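`C[C:7]1=[C:3](C2CCC2)[CH2:8][CH:1]=[CH:4][CH2:6]1`

Three bonds matter here: H8-H6 has to be made, C8-H8 and C6-H6 have to be broken, and the labels in this drawing show where they sit: `C[C:7]1=[C:3](C2CCC2)[CH2:8][CH:1]=[CH:4][CH2:6]1>>C[c:7]1[c:3](C2CCC2)[cH:8][cH:1][cH:4][cH:6]1.[H][H]`. The step drawn here, read from left to right, is a loss of dihydrogen from a cyclohexa-1,4-diene to an arene. On the left stands a single molecule, `C[C:7]1=[C:3](C2CCC2)[CH2:8][CH:1]=[CH:4][CH2:6]1`, built on a six-membered carbon ring. Its ring atoms run C7, C3, C8, C1, C4, C6 and back to C7, with the double bonds at C3-C7 and C4-C1. C8 and C6 sit opposite each other in the ring, and each carries two hydrogens: H8 is one of the pair on C8, H6 one of the pair on C6. C8 is joined to C3, which bears a cyclobutyl group, and C6 is joined to C7, which bears a methyl group. On the right stand two molecules. One is `C[c:7]1[cH:6][cH:4][cH:1][cH:8][c:3]1C1CCC1`, a benzene ring whose methyl and cyclobutyl groups stand on neighbouring carbons, and where C8 and C6 have one hydrogen each. The other is dihydrogen, `[H][H]`, made of H8 and H6. C8-C3, C8-C1, C7-C6 and C6-C4 are single bonds in the diene, and each gains double-bond character in the benzene ring. A reaction energy is the difference between the separate, relaxed molecules of the two sides; all energies are electronic energies in the gas phase; the geometries come from B3LYP-D3(BJ)/def2-SVP and stay the same at both levels. From B3LYP/def2-SVP to B3LYP-D3(BJ)/def2-SVP this step's reaction energy goes from -3.7 kcal/mol to -2.7 kcal/mol: the reaction energy shifts by +1.0 kcal/mol. Within the class, over 117 counted steps, the same change of level shifts the reaction energy by +1.3 kcal/mol in the median, by +1.2 kcal/mol to +1.9 kcal/mol in eight of ten; this step, one of those counted, lies under that span. For a further step in this class, the class's rule gives its reaction energy at B3LYP-D3(BJ)/def2-SVP as the one at B3LYP/def2-SVP plus 1.3 kcal/mol; the margin is 0.6 kcal/mol, as far as that span reaches from the median; the margin is on the shift between the two levels alone, not on how accurate either level is. Applied to this step, the rule turns -3.7 kcal/mol into -2.4 kcal/mol (plus 1.3 kcal/mol); the calculation at B3LYP-D3(BJ)/def2-SVP has -2.7 kcal/mol; 0.3 kcal/mol apart, inside the margin; since the margin is the span's longer side, a step beyond the end nearer the median can still lie inside it.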